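Here is the drawing: `[cH:8]1[c:2]([n:7]2c(CC([CH2:9]2)(C)C)n1)-[c:1]1[cH:5]c(nc[c:10]1[Cl:3])NC(=O)[C@@H]1C[C@@H](CCC1)NC(=O)C`. I start at the acetyl end. An acetamide nitrogen sits on a cyclohexane ring, and a single ring methylene separates that carbon from the ring carbon carrying the second amide. Both of these ring carbons are stereocentres, and the drawing fixes them. The second amide runs through its carbonyl to its nitrogen, which lands on a pyridine at the carbon beside the ring nitrogen. Walking round the pyridine from there, I pass C5 and reach C1. From C1 the bond C2-C1 leaves for an imidazole. That imidazole shares N7 and its neighbouring carbon with a fused five-membered ring, which holds a carbon with two methyl groups between two methylenes. The bond C2-C1 is the moving part.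

The step is the passage of two joined aromatic rings through one plane. Next to the axis, N7 belongs to a fused ring, C8 bears a hydrogen, C10 bears a chlorine and C5 bears a hydrogen. Energies and geometries were computed with the neural network potential OrbMol v2.

Questions for the drawing: how far is the axis turned at each of the three points, and which neighbours meet on the way through? What does the passage cost, and how do the two ends compare?

First the pairing. In the flat form N7 lines up with C5, and C8 with C10. The twist about C2-C1 reads 6° at the saddle point, against about 30° at the start and about 35° at the end. At the transition state the torsion N7-C2-C1-C10 comes to 174°. Where N7 passes C5, H9···H5 closes to 1.84 Å in the transition state. At the transition state, where C8 meets C10, H8···Cl3 is down to 2.53 Å. The potential imitates ωB97M-V in def2-TZVPD. At the saddle point the angle C2-C1-C5 comes to 120°; it is 119° at the start and 119° at the end. C2-C1 stays at 1.46 Å throughout.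

Now the energies. Numbers mean gas-phase electronic energy, counted from the starting minimum, except where stated. The passage costs a 1.9 kcal/mol barrier in electronic energy. The path began from a single initial conformer. With thermal terms added, the step comes to 2.6 kcal/mol as the free energy of activation at 298 K (low modes after Grimme). The end minus the start comes to 0.2 kcal/mol in electronic energy, and the two count as level. In free energy at 298 K the end lies at -0.6 kcal/mol against the start. The passage with N7 facing C10 was not computed.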